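The reactant `C1=[N:8][C@H:3]2[CH2:7][C@H]2CO1` is a three-membered carbon ring fused to a six-membered ring that holds an imine nitrogen and an ether oxygen. C3 is one of the two fusion carbons. It carries the hydrogen H3, it is bonded to the imine nitrogen N8, and it is bonded to the methylene carbon C7, the only atom of the small ring that lies outside the large one. The product `C[C@@H]1[C-]=[N+]=COC1` keeps the six-membered ring, now with a methyl group on the other former fusion carbon.

What has to happen between the two drawings? C7-C3 breaks, and the small ring is gone. C3-H3 breaks and C7-H3 forms, so that the methylene carbon becomes the methyl group. C3 is left with two neighbours and a formal negative charge, next to N8 with a formal positive charge. The three reacting atoms C3, H3 and C7 form a ring of three atoms at the transition state.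

What would one expect from the structures alone? The forecaster reasoned that the lone pair on N8 would support C3 while the carbon-carbon bond lengthens. It therefore expected the ring opening to run ahead of the hydrogen transfer, and it expected two recognizable stages through a single saddle point. The forecaster judged the charged product to be high in energy, so that the transition state should come late. The forecaster thought that ring opening and nitrogen donation would moderate the cost of such a hydrogen shift.

Two conventions are needed for the walk along the path: bond orders are Wiberg bond orders in the IAO basis and charges are IAO charges, and energies are given in electronic energy at B3LYP-D3(BJ)/def2-SVP in the gas phase, unless something else is named, and a barrier is counted from the minimum at the reactant end of the path.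

Where do the three atoms stand near the reactant end? The thing to look at is the distance from H3 to C7 beside the two bonds that are still held by C3: 5% into the stretch of the path in which the bonds change, the electronic energy at B3LYP-D3(BJ)/def2-SVP in the gas phase stands at 33.2 kcal/mol above the minimum at the reactant end of the path; C7-H3 is 1.97 Å long (bond order 0.02), C3-H3 is 1.10 Å long (0.92), C7-C3 is 1.80 Å long (0.81).

Where does the top of the path lie? In the calculation, the transition state comes at 46% of the stretch of the path in which the bonds change. On its position, the blind forecast that the transition state would be late does not hold: judged by how far the bond changes have come, the transition state is central.

Which bond changes when? Each bond has a mark of its own. For the new bond to hydrogen, C7-H3 reaches half of its change at 43% of the stretch of the path in which the bonds change. For the old one, C3-H3 reaches half of its change at 41% of that stretch, and for the ring bond, C7-C3 reaches half of its change at 42% of that stretch. On the sequence, the blind forecast that C7-C3 would change before C7-H3 along the path stays open: the calculation does not settle it. On the course of the path, the forecast that the path would run in two stages does not hold: along the path the bonds change in one stage.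

How high is the top? The calculation gives a barrier of 70.2 kcal/mol in electronic energy above the minimum at the reactant end of the path at B3LYP-D3(BJ)/def2-SVP in the gas phase. On the same geometries it gives a barrier of 69.2 kcal/mol in electronic energy above the minimum at the reactant end of the path at ωB97M-V/def2-TZVP//B3LYP-D3(BJ)/def2-SVP in the gas phase. On the height, the blind forecast of 52.0 kcal/mol for the barrier in electronic energy above the minimum at the reactant end of the path at B3LYP-D3(BJ)/def2-SVP in the gas phase came out 18.2 kcal/mol too low.

What is left near the product end? Here the methyl group at C7 and the gap between C7 and C3 are the things to look at: 99% into the stretch of the path in which the bonds change, the electronic energy at B3LYP-D3(BJ)/def2-SVP in the gas phase stands at 59.5 kcal/mol above the minimum at the reactant end of the path; C7-H3 is 1.11 Å long (bond order 0.92), C3-H3 is 2.12 Å long (0.03), C7-C3 is 2.22 Å long (0.10).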